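Exam question: for the step `C(=C1\C(=O)N(C(=S)S1)[CH:2]CC(O)=O)/c1ccc(cc1)N(C)C.C([CH:8]=[CH2:5])(=O)OC>>[C@@H:2]([CH2:5][CH:8]C(=O)OC)(N1C(/C(SC1=S)=C/c1ccc(cc1)N(C)C)=O)CC(=O)O`, which bonds change, what does the transition state look like, and what is the barrier?

One bond forms: C2-C5 joins the radical carbon of the substrate to the methyl acrylate. C5-C8, the double bond of the methyl acrylate, becomes single. No bond breaks. The step is an attack of a carbon radical on an alkene that bears an acceptor group.

Next come the groups on the reacting atoms. C2 carries one hydrogen, a ring nitrogen and a methylene group that bears the carboxylic acid group. That nitrogen belongs to a ring of five atoms and stands between a carbonyl carbon and a carbon double-bonded to sulfur. C5 is the methylene end of the alkene and carries two hydrogens. C8 carries one hydrogen and the ester group. The radical centre is C2 in the drawn reactants and C8 in the drawn product.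

How far apart are C2 and C5 at the saddle, and how much has C5-C8 changed there? The computed saddle point shows C2-C5 at 2.24 Å in the transition structure, and the product has C2-C5 at 1.55 Å at the product end. For the alkene bond, the reactant shows a C5-C8 separation of 1.33 Å at the reactant end of the path, the transition state a C5-C8 distance of 1.36 Å at the saddle point and the product a C5-C8 distance of 1.48 Å at the path's end.

How large is the barrier, and where does the step finish? Both geometries and energies were taken from OrbMol v2, a neural network potential. For the energies, gas-phase electronic energy is meant, measured from the partners' complex. The computation gives a 5.5 kcal/mol barrier for this step. On the product side, the computed step has a reaction energy of -22.4 kcal/mol, from one end of the path to the other. Only one starting conformer and arrangement of the partners was followed. The potential mimics ωB97M-V in def2-TZVPD.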